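Here is the step, as drawn: `C(Nc1c(=O)n(C)nc([c:2]1[CH:9]=[CH2:4])C)CN1CCN(c2ccc(C)cc2)CC1.C[CH:7]C>>c1cc(C)ccc1N1CCN(CC1)CCNc1[c:2]([CH:9][CH2:4][CH:7](C)C)c(nn(c1=O)C)C`. Look at the carbons that react. C4 is a terminal methylene carbon with two hydrogens on it. C9 bears one hydrogen and is bonded to C2, a ring carbon. In that six-membered ring, the neighbours of C2 are a carbon bearing a methyl group and a carbon bearing the amino side chain. C7 is the radical carbon of the isopropyl radical, with two methyl groups on it. Between the two sides, C4-C7 forms and C4-C9 turns into a single bond. In the product, C9 carries the unpaired electron, next to the ring.

The drawing shows an attack of a carbon radical at the methylene carbon of a vinyl arene.

How high is the barrier? And when you quote one, which kind of energy do you mean, and counted from where? Before any number, one convention: values are gas-phase electronic energy, counted from the separated molecules, unless noted. OrbMol v2 (a neural network potential) provided the coordinates and energies.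

What does the saddle point cost in bare electronic energy? The calculation gives the step a barrier of 2.7 kcal/mol, in electronic energy, above the isolated molecules. The path started from a single initial conformer.

What happens when you turn to free energy? On the scale of free energy (Grimme's treatment of low modes, at 298 K and 1 atm), the barrier from the separated molecules is 15.3 kcal/mol above its value in electronic energy. The step now carries a barrier of 18.0 kcal/mol, in free energy, above the separate molecules. And what are low modes after Grimme? Each vibration's entropy lies between that of a harmonic oscillator and that of a free rotor, a softer vibration lying closer to the rotor, while zero-point energy and enthalpy stay harmonic.

Now the zero. What other count do two partners allow? The same saddle point shows a barrier of 8.7 kcal/mol, in electronic energy, above the complex of both partners. The electronic barrier is 6.0 kcal/mol higher from the complex of both partners than from the isolated molecules. The free-energy counterpart is a barrier of 11.1 kcal/mol, in free energy, above the complex of the two partners.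

What lies on the product side? The step has a reaction energy of -27.8 kcal/mol, in electronic energy, from the first minimum to the last (counted from the reactants' complex, not from the isolated molecules). The potential was fitted to ωB97M-V/def2-TZVPD. To match DFT on steps of this kind, the energy of the separated reactants was raised by four tenths of a kcal/mol.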